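I read the drawing first: `CC/[N:4]=[C:8](\C)[N:1](CC(=O)OC)[C:5](C)=O>>CC[N:4](/[C:8](C)=[N:1]/CC(=O)OC)[C:5](C)=O`. On the left, N1 carries three things: the acetyl group through C5, a methylene that bears the methyl ester, and C8. C8 carries a methyl group and a double bond to N4. N4 carries the ethyl group. On the right, the acetyl group sits on N4, and the ester-bearing methylene stays on N1. Both sides hold the same atoms. So the C5-N4 bond forms and the C5-N1 bond breaks. N1-C8 rises to a double bond, and C8-N4 drops to a single bond.

The step drawn here, read from left to right, is a 1,3-shift of an acyl group between the two nitrogens of an amidine.

How high is the climb? The forecaster reasoned that the lone pair of N4 must reach C5 at a poor angle. It thought the conjugation between N1 and the acetyl group would be disrupted while the new link to N4 was still unfinished. It judged N4 a reasonable nucleophile and the acetyl carbonyl a simple one.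

And the balance between the two sides? The forecaster pictured them as near-twins that differ in which nitrogen carries the ester-bearing methylene. It reasoned that this mildly electron-withdrawing group would weaken the donation from N1 to the acetyl group in the reactant. It expected a downhill step once the acetyl group reached the ethyl-bearing N4.

Now I need an energy. Unless something else is named, an energy here is an electronic energy at ωB97M-V/def2-TZVP on geometries from B3LYP-D3(BJ)/def2-SVP in the gas phase, and a barrier is counted from the reactant at its lowest located minimum. The climb comes to a barrier of 31.0 kcal/mol in electronic energy above the reactant at its lowest located minimum at ωB97M-V/def2-TZVP//B3LYP-D3(BJ)/def2-SVP in the gas phase. The blind forecast of 29.0 kcal/mol for the barrier in electronic energy above the reactant at its lowest located minimum at ωB97M-V/def2-TZVP//B3LYP-D3(BJ)/def2-SVP in the gas phase was 2.0 kcal/mol too low, which counts as a hit.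

I keep the geometries and change the functional. On the geometries optimised at B3LYP-D3(BJ)/def2-SVP, the saddle point's and those of the minima on both sides, the barrier in electronic energy above the reactant at its lowest located minimum in the gas phase comes to 30.0 kcal/mol at B3LYP-D3(BJ)/def2-SVP, 27.9 kcal/mol at PBE0-D3(BJ)/def2-TZVP, 29.3 kcal/mol at ωB97X-D/def2-TZVP and 31.0 kcal/mol at ωB97M-V/def2-TZVP. I take two of the shifts one at a time. In electronic energy in the gas phase, the change from B3LYP-D3(BJ)/def2-SVP to PBE0-D3(BJ)/def2-TZVP//B3LYP-D3(BJ)/def2-SVP lowers the barrier, counted from the reactant at its lowest located minimum, by 2.1 kcal/mol. In electronic energy in the gas phase, the change from B3LYP-D3(BJ)/def2-SVP to ωB97X-D/def2-TZVP//B3LYP-D3(BJ)/def2-SVP moves the barrier, counted from the reactant at its lowest located minimum, by 0.7 kcal/mol, which counts as about the same.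

Last I surround the molecule with a continuum, one model after the other. Going from the gas phase to a conductor-like polarizable continuum model of acetonitrile at B3LYP-D3(BJ)/def2-SVP, in electronic energy, lowers the barrier, counted from the reactant at its lowest located minimum, by 3.0 kcal/mol. Going from the gas phase to the SMD (solvation model based on density) continuum model of acetonitrile at B3LYP-D3(BJ)/def2-SVP, in electronic energy, lowers the barrier, counted from the reactant at its lowest located minimum, by 2.3 kcal/mol. Then comes the second medium, with the same two models. Going from the gas phase to a conductor-like polarizable continuum model of toluene at B3LYP-D3(BJ)/def2-SVP, in electronic energy, lowers the barrier, counted from the reactant at its lowest located minimum, by 1.6 kcal/mol. Going from the gas phase to the SMD (solvation model based on density) continuum model of toluene at B3LYP-D3(BJ)/def2-SVP, in electronic energy, lowers the barrier, counted from the reactant at its lowest located minimum, by 1.1 kcal/mol.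

Where does the step lead? The path ends with a -0.5 kcal/mol reaction energy in electronic energy between the minima at the two ends of the path at ωB97M-V/def2-TZVP//B3LYP-D3(BJ)/def2-SVP in the gas phase. The geometry's own level gives a -0.2 kcal/mol reaction energy in electronic energy between the minima at the two ends of the path at B3LYP-D3(BJ)/def2-SVP in the gas phase. The relaxed molecules show a 0.1 kcal/mol reaction energy in electronic energy between the separate, relaxed molecules of the two sides at ωB97M-V/def2-TZVP//B3LYP-D3(BJ)/def2-SVP in the gas phase. The blind forecast of -2.0 kcal/mol for the reaction energy in electronic energy between the separate, relaxed molecules of the two sides at ωB97M-V/def2-TZVP//B3LYP-D3(BJ)/def2-SVP in the gas phase was 2.1 kcal/mol too low.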